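Two bonds to make and one to break in `CCCC[C:4][F:8].C1CC1[SiH3:7]>>CCCC[C@H:4]([F:8])[SiH2:7]C1CC1`: C4-Si7 forms, C4-H7 forms, Si7-H7 breaks. As drawn, from left to right, this step is an insertion of a singlet carbene into the Si-H bond of a hydrosilane. Partner A is `CCCC[C:4][F:8]`, which bears C4 and F8, and partner B is `[SiH3:7]C1CC1`, which bears H7 and Si7. C4 carries F8 and a chain of four carbons. Partner B has a ring of three carbons. Si7 carries that ring, H7 and two other hydrogens. So H7 has to leave Si7 for C4, and C4 ends with four bonds.

Several questions are open. How long are the three bonds at the saddle point? How far has each come? Which partner gives electrons? What does it cost to bend each partner into shape? How high is the barrier, and where does the step end?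

I take the geometry now. The optimised structure has C4-Si7 at 2.54 Å and C4-H7 at 2.12 Å and Si7-H7 at 1.51 Å at the transition state. For comparison, the start of the path has an Si7-H7 distance of 1.50 Å at the reactant end of the path. For the two new bonds, the path finishes with a C4-Si7 distance of 1.92 Å at the product end of the path and a C4-H7 distance of 1.11 Å.

Now I turn to bond orders. By bond order is meant the Wiberg bond order in the IAO basis, by charge the IAO charge, at B3LYP-D3(BJ)/def2-SVP. Which of the two new bonds to C4 carries more bond order? The bond order of C4-H7 at the transition state, 0.11, is smaller than that of C4-Si7, 0.22. How far has each bond travelled? C4-Si7 has made 23% of its change in bond order at the transition state. C4-H7 has made 11% of its change in bond order, and Si7-H7 has made 12% of its change in bond order. Si7-H7 and C4-H7 are about equally far along at the transition state. The three forming and breaking bonds have made 15% of their change in bond order on average at the transition state, and the transition state is early.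

Now for the energies. What follows is electronic energy at ωB97M-V/def2-TZVP on geometries from B3LYP-D3(BJ)/def2-SVP in the gas phase, with each barrier counted from the separated molecules, wherever nothing else is named. Which pairing of frontier orbitals lies closer? The gap from the HOMO of partner B to the LUMO of partner A at B3LYP-D3(BJ)/def2-SVP, 6.0 eV, is smaller than the gap from the HOMO of partner A to the LUMO of partner B at B3LYP-D3(BJ)/def2-SVP, 7.3 eV. Across the two partners, the calculation finds a net charge of 0.01 e on partner A at the transition state and a net charge of -0.01 e on partner B at the transition state. What does the bending cost? The electronic distortion energy of partner B at B3LYP-D3(BJ)/def2-SVP in the gas phase, 3.0 kcal/mol, is larger than that of partner A, 0.5 kcal/mol. Against that cost stands an electronic interaction energy of -7.1 kcal/mol between the two distorted partners at the transition state at B3LYP-D3(BJ)/def2-SVP in the gas phase.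

How high is the barrier? The calculation gives a -2.3 kcal/mol barrier in electronic energy above the separated molecules at ωB97M-V/def2-TZVP//B3LYP-D3(BJ)/def2-SVP in the gas phase. Beside it stands a 1.8 kcal/mol barrier in electronic energy above the complex of the two partners at ωB97M-V/def2-TZVP//B3LYP-D3(BJ)/def2-SVP in the gas phase. The separated molecules first bind to a complex that lies 4.1 kcal/mol below them; the saddle point lies above that complex and below the separated molecules: hence the minus sign. Where does the step end? It ends with a reaction energy of -81.2 kcal/mol in electronic energy between the separate, relaxed molecules of the two sides at ωB97M-V/def2-TZVP//B3LYP-D3(BJ)/def2-SVP in the gas phase.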